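A ketene, an imine and an aldehyde all sit on or next to the reacting atoms of this step: `C=N[C:9](=[C:4]=O)[CH2:7][CH:1]=O>>C=N[C:9]([C:4](=O)[CH:1]=O)=[CH2:7]`. By its class are meant the steps of two public data sets, computed anew, that share its pattern of bonds formed, broken and changed in order between the same elements.

The reactant `C=N[C:9](=[C:4]=O)[CH2:7][CH:1]=O` is an open chain with no ring anywhere. C9 is the substituted end of the ketene: it is double-bonded to C4, and C4 carries the ketene oxygen, also by a double bond. C9 bears two further groups. One is the imine nitrogen, whose own double bond runs to a terminal methylene carbon outside the reacting atoms. The other is C7, a methylene carbon with two hydrogens that joins C9 to C1. C1 is the aldehyde carbon, with its one hydrogen and its double bond to oxygen.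

The step takes C1 off C7 and hands it to C4. C4-C1 forms and C1-C7 breaks. C9-C7 rises to a double bond and C4-C9 drops to a single bond. The aldehyde group crosses whole, keeping its hydrogen and its oxygen, and no bond to hydrogen changes. C9 keeps its bond to the imine nitrogen. At the saddle point the reacting atoms C1, C4, C9 and C7 form a ring of four atoms.

The product `C=N[C:9](=[CH2:7])[C:4](=O)[CH:1]=O` is new in two places. C4 is now a ketone carbon bonded directly to the aldehyde carbon C1, which puts two carbonyl groups side by side. C7 is now a terminal methylene carbon on C9.

The geometries come from B3LYP-D3(BJ)/def2-SVP; the barriers, electronic energies in the gas phase, count from the minimum at the reactant end of the path. The barrier of this step: 64.6 kcal/mol at M06-2X/def2-TZVP; 64.5 kcal/mol at ωB97M-V/def2-TZVP; the move, -0.1 kcal/mol. The 808 steps of its class computed alike show +0.4 kcal/mol in the median for that change, eight of ten between -1.1 kcal/mol and +2.2 kcal/mol: this step lies inside that span. The class's median move, +0.4 kcal/mol, is small: what counts on a next step of this class computed alike is the allowance: the barrier at M06-2X/def2-TZVP with the median added came within 1.8 kcal/mol of the barrier at ωB97M-V/def2-TZVP in eight of ten or more of these steps. On this step itself 64.6 kcal/mol with the median added gives 65.0 kcal/mol, 0.5 kcal/mol from the 64.5 kcal/mol at ωB97M-V/def2-TZVP: within that allowance; without the median added the miss is 0.1 kcal/mol; this step is one of the 808 steps counted.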